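Start at the reactant end of the path, where no bond has started to change yet: two partners, `[F:9][C:6][F:2]` and `COC(OC)[C:5]#[C:7]c1ccccc1`, with no bond between them. The whole step as drawn: `[F:9][C:6][F:2].COC(OC)[C:5]#[C:7]c1ccccc1>>COC(OC)[C:5]1=[C:7](c2ccccc2)[C@@:6]1([F:9])[F:2]`. As drawn, from left to right, this step is an addition of a singlet carbene to an alkyne (a cyclopropene forms).

Now the atoms, for my later self. The carbene carbon is C6. It has two neighbours, F9 and F2, and no hydrogen, and no formal charge is drawn on it. Both fluorines are bonded directly to the reacting carbon, so every substituent on the carbene is a fluorine.

The alkyne is C5 and C7, and neither end has a hydrogen. C5 carries a saturated carbon bearing one hydrogen and two methoxy groups, a dimethyl acetal. That puts two oxygens on the atom next to C5, and none on C5 itself. C7 carries a phenyl group directly, bonded through one ring carbon. The two alkyne ends bear different groups, so C6-C5 and C6-C7 are two different bonds as drawn, and I keep them apart when reading the numbers.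

What has to change, going by the drawings: two bonds form, C6-C5 and C6-C7, both from the same carbon. Nothing is drawn as breaking. C5-C7 is drawn triple in the alkyne and double in the product. The neighbour count goes with that: C6 goes from two neighbours to four, C5 and C7 each from two to three. F9 and F2 stay on C6, the acetal carbon stays on C5, and the phenyl group stays on C7. None of the bonds inside the acetal or the phenyl group changes in the drawn step.

The product `COC(OC)[C:5]1=[C:7](c2ccccc2)[C:6]1([F:9])[F:2]` has a three-membered ring. Its ring atoms are C5, C7 and C6. C6 is the one saturated member and carries both fluorines, and the double bond joins the other two. The acetal and phenyl groups end up one on each alkene carbon, and each of those carbons is bonded to the difluorinated carbon.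

Energies are electronic, at B3LYP-D3(BJ)/def2-SVP in the gas phase, counted from the complex of the two partners; how far a bond has come means the share made of its change in Wiberg bond order between the path's two ends. The barrier comes to 4.0 kcal/mol, the reaction energy to -56.0 kcal/mol. The saddle point in numbers: C6-C5 2.07 Å (bond order 0.33) and C6-C7 2.60 Å (bond order 0.21). The 45 steps of its class, computed alike, have a median of 26% for how far the two forming bonds have come at the saddle point, and eight of ten lie between 18% and 31%; here it is 25% on the mean: this step lies inside that span. Of these steps the half with a reaction energy of -66.8 kcal/mol or under has its saddle points at a median of 26%, the other half at 24%: 2 points apart, the more downhill half the further along, but step by step the tie runs the other way (a correlation of +0.56 between reaction energy and progress): in this class the two halves do not part clearly; this step is of the less downhill half. Beside two other classes computed alike, from the most downhill on, each with its median reaction energy and the median of how far the bonds have come at its saddle points: this step's own class, 45 steps: -66.8 kcal/mol, 26%; 657 steps of the kind a 1,3-dipolar cycloaddition of a diazo compound to an alkene: -23.3 kcal/mol, 34%; 74 steps of the kind a loss of dinitrogen from a 2,5-disubstituted tetrazole to a nitrile imine: +20.4 kcal/mol, 68%. On a next step of this step's class allow for 8 points to either side of the class's median: eight of ten or more of its steps lie within that. At the more reliable ωB97M-V/def2-TZVP the median reaction energy for the 1,3-dipolar cycloaddition of a diazo compound to an alkene would be about -31 kcal/mol in place of -23.3 kcal/mol.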